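`[H]/[N:9]=[C:4]1\[O:8][C:6](=O)[CH:7]=[CH:2]1`

Six atoms make up the ring in which the bonds change at the saddle point: N9, C4, O8, C6, C7 and C2. The reactant `[H]/[N:9]=[C:4]1\[O:8][C:6](=O)[CH:7]=[CH:2]1` is a five-membered ring that holds C4, O8, C6, C7 and C2, with the imine nitrogen N9 attached to C4 outside that ring and a carbonyl oxygen on C6. The product `O=[C:6]=[CH:7][C@@H:2]1[NH:9][C:4]1=[O:8]` is a three-membered ring of C2, N9 and C4 that carries a ketene side chain on C2. Reading one drawing against the other gives the bond changes. N9-C2 forms and closes the small ring. C6-O8 breaks and opens the lactone. C2-C7 drops to a single bond, C7-C6 rises to a double bond, C4-O8 rises to a double bond, and N9-C4 drops to a single bond. The hydrogen on N9 stays where it is, and C2 becomes a stereocentre.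

The geometries of the saddle point and of the two minima beside it were optimised at B3LYP-D3(BJ)/def2-SVP; every other level enters as a single point on these geometries. How high is the barrier of this ring contraction, and by how much does the number differ among the four levels? What does the dispersion term contribute? A convention is needed for the energies: the level is B3LYP-D3(BJ)/def2-SVP in the gas phase and the energies are given in electronic energy, unless something else is named; a barrier is counted from the minimum at the reactant end of the path.

For the barrier, on the geometries optimised at B3LYP-D3(BJ)/def2-SVP, the saddle point's and those of the minima on both sides, the barrier in electronic energy above the minimum at the reactant end of the path in the gas phase comes to 57.8 kcal/mol at B3LYP-D3(BJ)/def2-SVP, 57.7 kcal/mol at B3LYP/def2-SVP, 60.6 kcal/mol at M06-2X/def2-TZVP and 60.1 kcal/mol at ωB97M-V/def2-TZVP.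

The reaction energies come next, in the same order of levels. The geometry's own level yields a reaction energy in electronic energy between the minima at the two ends of the path at B3LYP-D3(BJ)/def2-SVP in the gas phase that comes to 47.9 kcal/mol. Leaving the dispersion term out gives a reaction energy in electronic energy between the minima at the two ends of the path at B3LYP/def2-SVP//B3LYP-D3(BJ)/def2-SVP in the gas phase that comes to 47.5 kcal/mol. The third level returns a reaction energy in electronic energy between the minima at the two ends of the path at M06-2X/def2-TZVP//B3LYP-D3(BJ)/def2-SVP in the gas phase that comes to 46.9 kcal/mol. The fourth level has a reaction energy in electronic energy between the minima at the two ends of the path at ωB97M-V/def2-TZVP//B3LYP-D3(BJ)/def2-SVP in the gas phase that comes to 48.3 kcal/mol.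

The shifts of the barrier against the geometry's own level remain. As for dispersion, at B3LYP-D3(BJ)/def2-SVP, in electronic energy, the D3(BJ) dispersion term moves the barrier, counted from the minimum at the reactant end of the path, by 0.1 kcal/mol, which counts as about the same. For the third level, going from B3LYP-D3(BJ)/def2-SVP to M06-2X/def2-TZVP//B3LYP-D3(BJ)/def2-SVP, in electronic energy in the gas phase, raises the barrier, counted from the minimum at the reactant end of the path, by 2.8 kcal/mol. For the fourth level, going from B3LYP-D3(BJ)/def2-SVP to ωB97M-V/def2-TZVP//B3LYP-D3(BJ)/def2-SVP, in electronic energy in the gas phase, raises the barrier, counted from the minimum at the reactant end of the path, by 2.3 kcal/mol.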